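The bonds that have to be made and broken are read from the labelled reaction `COC(OC)/C(C)=[C:4]1\[CH2:1][C:3](=O)[O:2]1>>COC(OC)C(C)=[C:4]=[O:2].O=[C:3]=[CH2:1]`. As drawn, from left to right, this step is a [2+2] cycloreversion of a 4-alkylidene beta-lactone to two ketenes. The reactant `COC(OC)/C(C)=[C:4]1\[CH2:1][C:3](=O)[O:2]1` is one molecule with a four-membered ring of three carbons and one oxygen. Its ring members are the methylene carbon C1, the carbonyl carbon C3, the ring oxygen O2 and the alkylidene carbon C4. On the product side stand two molecules. The substituted ketene `COC(OC)C(C)=[C:4]=[O:2]` holds C4 and O2, and the parent ketene `O=[C:3]=[CH2:1]` holds C1 and C3. Two bonds are gone on the product side: C1-C4, which joins two ring carbons, and C3-O2, which joins the carbonyl carbon to the ring oxygen. No pair of atoms is newly joined. C1-C3, a single bond in the ring, rises to a double bond in the parent ketene. O2-C4, a single bond in the ring, rises to a double bond in the substituted ketene. C1 bears two hydrogens, and C3 bears the carbonyl oxygen, which becomes the oxygen of the parent ketene. Outside the ring, C4 is double-bonded to a carbon that bears a methyl group and a dimethoxymethyl group. Each product has one carbon with two double bonds: C3 in the parent ketene and C4 in the substituted ketene. Geometries, harmonic frequencies and energies are all computed at B3LYP-D3(BJ)/def2-SVP in the gas phase; for both reaction energies the reactant side's energy is taken off the product side's: a difference between the separate, relaxed molecules of the two sides; in this class one molecule becomes two. For this step the calculation gives a reaction energy of 30.1 kcal/mol in electronic energy and of 25.3 kcal/mol with zero-point energy: its correction is -4.8 kcal/mol. The correction is a change in zero-point energy, the energy that every vibration keeps even at absolute zero: two molecules made from one have fewer vibrations together than the one had. Taking every class together, over 8,144 computed steps in which one molecule becomes two, none larger than 24 non-hydrogen atoms, the corrections centre on a median of -3.8 kcal/mol, with four in five between -5.0 kcal/mol and -2.4 kcal/mol; a step of an unknown class can go by this: take 3.8 kcal/mol off its electronic reaction energy, give or take 1.4 kcal/mol. In this class by itself 54 steps are counted: a median correction of -4.9 kcal/mol, with four in five from -5.3 kcal/mol to -4.5 kcal/mol; the step told here stands inside that range. Knowing the class sharpens the estimate: take 4.9 kcal/mol off the electronic reaction energy of a further step to reach the one with zero-point energy, margin 0.4 kcal/mol (how far that range reaches from its median); it is the correction's spread that the margin measures: how accurate the reaction energy is at this level is another matter. For this step the count of molecules alone leads to 26.3 kcal/mol, the calculation to 25.3 kcal/mol: a gap of 1.0 kcal/mol, inside the count's margin of 1.4 kcal/mol. The class's rule on this step: 30.1 kcal/mol less 4.9 kcal/mol gives 25.2 kcal/mol, 0.1 kcal/mol from the computed 25.3 kcal/mol, inside the class's margin of 0.4 kcal/mol; here the class's rule comes nearer.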